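`COC(=O)C[CH2:4][C:3](=O)[CH:2]=[N+:6]=[N-:1]`

C4-C2, C4-C3 and C2-N6 are the bonds to be made and broken in `COC(=O)C[CH2:4][C:3](=O)[CH:2]=[N+:6]=[N-:1]>>COC(=O)C[CH2:4][CH:2]=[C:3]=O.[N:6]#[N:1]`.

The step drawn here, read from left to right, is a Wolff rearrangement.

What is the reactant? `COC(=O)C[CH2:4][C:3](=O)[CH:2]=[N+:6]=[N-:1]` is a diazo ketone with a methyl ester at the other end of its chain. Read along that chain from the ester carbonyl carbon: a methylene carbon, then the methylene carbon C4, then the ketone carbon C3 with its oxygen, then C2, which bears one hydrogen and the diazo group. N6 is the inner nitrogen, bonded to C2, with a formal positive charge. N1 is the terminal nitrogen, with a formal negative charge.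

What happens at the reacting atoms? As drawn, C3 holds C4, C2 and the oxygen. C4-C3 breaks and C4-C2 forms, so the methylene carbon C4, with the ester chain it carries, is bonded to C2 on the right-hand side. C2-N6 breaks as well, and N6 and N1 leave as one molecule. C3-C2 rises to a double bond.

What is new in the products? `COC(=O)C[CH2:4][CH:2]=[C:3]=O` is a ketene: C2 now bears C4, its hydrogen and a double bond to C3, and C3 bears the double bond to C2 and the oxygen. `[N:6]#[N:1]` is dinitrogen, with N6-N1 drawn as a triple bond and the formal charges gone.

What stays as drawn? The ester group and the methylene carbon beside it have no bond that changes, and C4 keeps its two hydrogens.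

Counted from the reactant at its lowest located minimum: electronic energies, gas phase, geometries from B3LYP-D3(BJ)/def2-SVP throughout.

-10.1 kcal/mol: by so much this step's barrier moves from B3LYP-D3(BJ)/def2-SVP, 43.5 kcal/mol, to ωB97M-V/def2-TZVP, 33.4 kcal/mol.

The class's own record, 97 steps computed alike: a median move of -10.2 kcal/mol, eight of ten from -11.1 kcal/mol to -8.2 kcal/mol: this step lies inside that span.

Add the class's median to a barrier at B3LYP-D3(BJ)/def2-SVP: in eight of ten or more of these steps the sum lay within 2.0 kcal/mol of the barrier at ωB97M-V/def2-TZVP; on a next step of the class allow for as much.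

For this step too the sum came within the allowance: 33.3 kcal/mol, 0.1 kcal/mol from its barrier at ωB97M-V/def2-TZVP.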